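Bonds to make and break, by atom label, for this step: `C/[N:8]=[CH:2]/[CH-:5][N+:3]#[C:6]c1ccc([N+](=O)[O-])cc1>>C[n:8]1[cH:2][cH:5][n:3][c:6]1-c1ccc([N+](=O)[O-])cc1`. As drawn, from left to right, this step is a ring closure of a C-imidoyl nitrile ylide to an imidazole. C6-N8 is the one new bond on the product side, and no bond is gone. Note to self: read the left side as an open chain. It starts at the methyl group on N8, runs through C2 and C5 to N3, and ends at C6, which carries the para-nitrophenyl ring. C5 has the formal negative charge and N3 the formal positive charge, and the drawing places them on neighbouring atoms. C2 and C5 each carry one hydrogen. In the reactant, N8 has two neighbours, the methyl carbon and C2, and C6 has two as well, N3 and the ipso carbon of the para-nitrophenyl ring. The new bond gives each of these two atoms a third neighbour. The right side is an imidazole, and its ring is five-membered. In the product, N8 stands between C2 and C6 and keeps its methyl group, while C6 stands between N8 and N3 and keeps the para-nitrophenyl ring. C2-N8 is double in the reactant and drops to a single bond. C5-C2 is single in the reactant and rises to a double bond. C6-N3 is triple in the reactant and double in the product, written with localised bonds. The formal charges on C5 and N3 are absent from the product. Reaction energies are differences between the reactant and the product, each at its lowest located minimum; both levels are run on one set of geometries, from B3LYP-D3(BJ)/def2-SVP; all energies are electronic energies in the gas phase. This step's reaction energy is -64.3 kcal/mol at M06-2X/def2-TZVP and -67.9 kcal/mol at ωB97M-V/def2-TZVP, a shift of -3.6 kcal/mol. For this class (77 counted steps), the median shift is -1.7 kcal/mol, with eight of ten between -2.6 kcal/mol and -1.3 kcal/mol; among those counted, this step lies under that span. For a further step in this class, the class's rule gives that step's reaction energy at ωB97M-V/def2-TZVP as the one at M06-2X/def2-TZVP less 1.7 kcal/mol, allowing 0.9 kcal/mol, that span's farthest reach from its median; the margin tells how well the one level can stand in for the other in this class, not how accurate either is; the margin, 0.9 kcal/mol, is more than half of the median's 1.7 kcal/mol: the rule tells which way the reaction energy shifts rather than by how much. Worked on this step, -64.3 kcal/mol less 1.7 kcal/mol makes -66.0 kcal/mol; at ωB97M-V/def2-TZVP the calculation gives -67.9 kcal/mol, 1.9 kcal/mol away, outside the margin; taken over unchanged, the value at M06-2X/def2-TZVP would lie 3.6 kcal/mol from the one at ωB97M-V/def2-TZVP.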